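`c1ccc([C:6]#[N+:5][S-:4])cc1.c1ccc(C[C:9]#[CH:8])nc1>>c1ccc(-[c:6]2[n:5][s:4][cH:8][c:9]2Cc2ccccn2)cc1`

`c1ccc([C:6]#[N+:5][S-:4])cc1.FC(F)(F)C[C:9]#[CH:8]>>FC(F)(F)C[c:9]1[c:6](-c2ccccc2)[n:5][s:4][cH:8]1`

Each of the two reactions drawn here, read from left to right, is a 1,3-dipolar cycloaddition of a nitrile sulfide to an alkyne.

Both members start from the same nitrile sulfide, and the same kinds of atom react in both. In this molecule a phenyl ring is bonded to C6, C6 is triply bonded to N5, and N5, with a formal positive charge, is bonded to S4, which has a formal negative charge. The partner in each member is a terminal alkyne: C8 bears a hydrogen and is triply bonded to C9, and C9 bears a methylene carbon. Two bonds form, C6-C9 and S4-C8, and no bond breaks. C6-N5 and C9-C8, triple in the reactants, stand as ring bonds in the products.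

The one group that is changed sits on the methylene carbon. In the 2-pyridyl member it is a pyridine ring, joined through the ring carbon next to its nitrogen; in the trifluoromethyl member it is a carbon bearing three fluorines. Neither group stands on a reacting atom: the methylene carbon lies between the group and C9, the atom that takes up the new bond to C6.

Each product is an isothiazole, a five-membered ring of one sulfur, one nitrogen and three carbons. The ring runs S4, N5, C6, C9, C8 and back to S4, with the phenyl ring on C6, the methylene carbon on C9 and a hydrogen on C8.

Both media use one set of geometries, optimised in the gas phase; the barriers are given in electronic energy, all of them at B3LYP-D3(BJ)/def2-SVP; at 1.0 kcal/mol or less a gap counts as too close to call; both members' barriers are counted from the separated molecules.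

In the gas phase the barrier is 5.2 kcal/mol for the 2-pyridyl member and 7.5 kcal/mol for the trifluoromethyl member; the gap is 2.3 kcal/mol, and the lower barrier is the 2-pyridyl member's.

In a conductor-like polarizable continuum model of acetonitrile, the 2-pyridyl member has a barrier of 7.8 kcal/mol and the trifluoromethyl member one of 9.9 kcal/mol, a gap of 2.1 kcal/mol with the 2-pyridyl member as the lower.

With the change of medium the 2-pyridyl member's barrier moves by +2.6 kcal/mol and the trifluoromethyl member's by +2.4 kcal/mol; taken as the trifluoromethyl member's barrier less the 2-pyridyl member's, the gap is +2.3 kcal/mol in the gas phase and +2.1 kcal/mol in the conductor-like model of acetonitrile, a move of 0.2 kcal/mol.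

Taking the counted pairs of the class together, 383 pairs of 291 reactions, barriers move by 2.4 kcal/mol in the median, gaps by 0.2 kcal/mol, each taken without its sign; in eight of ten pairs the gap moves by 0.6 kcal/mol at most; of the 134 pairs whose gap is called in the gas phase, the order in the conductor-like model of acetonitrile is the same in 101, the reverse in none and too close to call in 33; this pair is among those counted.

Should a further pair of this class come up, the gap in the conductor-like model of acetonitrile is estimated as the gap in the gas phase, plus or minus 0.6 kcal/mol in eight cases of ten; the barriers themselves move at least twice as far: 2.4 kcal/mol in the median against 0.2 kcal/mol; how true the continuum model is lies outside these numbers.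

For this pair the gap's move is 0.2 kcal/mol: within the 0.6 kcal/mol that covers eight cases of ten; and the order stands: the lower barrier is the 2-pyridyl member's in the gas phase and in the conductor-like model of acetonitrile.

How often such an estimate holds was counted on some computed cases of the class; for further cases it may hold less often.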